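Starting from `COC(=O)[C@@H]1C[C@@H:2]2[CH:8]=[N:7][C@@:4]1(C)[N:1]=[N:3]2`, which bonds change on the way to dinitrogen and the ring `COC(=O)[C@@H]1CC=CN=C1C`, how high is the barrier, and what does the transition state look like?

The forecaster reasoned that the bridge of N1 and N3 would leave as dinitrogen, with C4-N1 and N3-C2 breaking in one motion. The two breaking bonds were expected to differ. C4 carries a methyl group and a bond to N7. C2 carries a hydrogen and a bond to C8. The forecaster reasoned that the lone pair on N7 and the methyl group would stabilise the electron deficiency or radical character developing at C4. It reasoned, mistakenly, that the existing imine would partly preform the C4-N7 double bond; that imine is C8-N7, and C4 starts out saturated and only singly bonded to N7. C2 should be less willing to let its bond to N3 stretch. The forecaster concluded that C4-N1 would run ahead and be clearly the longer of the two at the transition state. Both bonds were expected to stretch only moderately, because the driving force should be very large with dinitrogen and a conjugated ring forming. The forecaster judged that the transition state would be central. The forecaster argued that the barrier would have to pay for loosening two sigma bonds together. It reasoned that the aza substitution at N7, the methyl group on C4 and the conjugation gained would bring that cost down from the values of all-carbon analogues.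

Now the calculation, beginning with what the drawing fixes.

As drawn, from left to right, this step is a retro-Diels-Alder loss of dinitrogen from the bicyclic adduct of an azine and an alkene.

As drawn, C4-N1 and N3-C2 break, N1-N3 rises to a triple bond, C4-N7 and C2-C8 rise to double bonds, and C8-N7 drops to a single bond.

The energy of the step is the next question. Unless something else is named, an energy here is an electronic energy at PBE0-D3(BJ)/def2-SVP on geometries from B3LYP-D3(BJ)/def2-SVP in the gas phase, and a barrier is counted from the reactant at its lowest located minimum. The step as a whole comes with a reaction energy in electronic energy between the separate, relaxed molecules of the two sides at PBE0-D3(BJ)/def2-SVP//B3LYP-D3(BJ)/def2-SVP in the gas phase that comes to -23.9 kcal/mol. For the climb to the saddle point, the calculation gives a 10.7 kcal/mol barrier in electronic energy above the reactant at its lowest located minimum at PBE0-D3(BJ)/def2-SVP//B3LYP-D3(BJ)/def2-SVP in the gas phase. The blind forecast of 32.0 kcal/mol for the barrier in electronic energy above the reactant at its lowest located minimum at PBE0-D3(BJ)/def2-SVP//B3LYP-D3(BJ)/def2-SVP in the gas phase came out 21.3 kcal/mol too high.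

The saddle point has a single imaginary frequency of 503i cm-1, and the path runs in one stage.

The two bonds to the bridge come next, one at a time. At C4, the optimised structure has C4-N1 at 1.52 Å at the reactant end of the path and C4-N1 at 1.82 Å at the transition state. The forecast of 2.15 Å for C4-N1 came out 0.33 Å too long. At C2, the computed path has N3-C2 at 1.51 Å at the reactant end of the path and N3-C2 at 1.83 Å at the transition state. The forecast of 1.95 Å for N3-C2 came out 0.12 Å too long, which counts as a hit. Side by side, C4-N1 at the transition state, 1.82 Å, and N3-C2, 1.83 Å, are about the same. In the motion across the saddle point, of the stretching of the two breaking bonds in the imaginary mode, C4-N1 makes up 44%.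

Bond orders give the rest of the structure. Charges are IAO charges and bond orders are Wiberg bond orders in the IAO basis, at B3LYP-D3(BJ)/def2-SVP. For the two breaking bonds, the bond order of C4-N1 at the transition state, 0.56, and that of N3-C2, 0.58, are about the same. The departing pair of nitrogens shows a bond order of 2.33 for N1-N3 at the transition state. Within the ring, the saddle point has a bond order of 1.26 for C4-N7, a bond order of 1.24 for C2-C8 and a bond order of 1.59 for C8-N7.

How far has the step come at this point? C4-N1 stands at 39% of its change in bond order, and N3-C2 stands at 38% of its change in bond order. C4-N1 and N3-C2 are about equally far along at the transition state, and along the path N3-C2 and C4-N1 change together. The two breaking bonds have made 39% of their change in bond order on average at the transition state. The blind forecast that the transition state would be central does not hold: the saddle point is early. This step's reaction energy is better taken from ωB97M-V/def2-TZVP, which on the same geometries gives -34.6 kcal/mol.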